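`C[CH:4]=[N+:7]=[N-:9].CS(=O)(=O)/[CH:8]=[CH:2]/C`

Two bonds form in this step, C4-C8 and N9-C2, and the reaction as drawn is `C[CH:4]=[N+:7]=[N-:9].CS(=O)(=O)/[CH:8]=[CH:2]/C>>CS(=O)(=O)[C@@H:8]1[C@H:4](C)[N:7]=[N:9][C@H:2]1C`. One molecule on the left links C4, N7 and N9 in a row: in `C[CH:4]=[N+:7]=[N-:9]`, C4 bears a methyl group and one hydrogen, N7 carries a formal positive charge and N9 a formal negative charge. The other, `CS(=O)(=O)/[CH:8]=[CH:2]/C`, has a double bond between C8 and C2; C8 bears the methylsulfonyl group, C2 bears a methyl group, and each carries one hydrogen. In the product, `CS(=O)(=O)[C@@H:8]1[C@H:4](C)[N:7]=[N:9][C@H:2]1C`, C4 is joined to C8 and N9 to C2, so a ring closes. That ring has five atoms: C4, N7, N9, C2 and C8. C4-N7 drops to a single bond, and C8-C2 drops to a single bond. Each of C4, C8 and C2 is now a ring carbon with one hydrogen and one substituent: a methyl group on C4 and on C2, the methylsulfonyl group on C8. The formal charges drawn on N7 and N9 are absent from the product.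

The step drawn here, read from left to right, is a 1,3-dipolar cycloaddition of a diazo compound to an alkene.

What the drawing leaves open is where on the path the energy peaks, how high that peak stands, and how the two forming bonds keep time with each other. Two conventions govern the rest of this discussion. What follows is electronic energy at B3LYP-D3(BJ)/def2-SVP in the gas phase, with each barrier counted from the complex of the two partners, wherever nothing else is named. By bond order is meant the Wiberg bond order in the IAO basis.

Where on the path does the transition state lie? The transition state lies at 46% of the stretch of the path in which the bonds change. The atoms to read there are C4 and C8, then N9 and C2. 46% of the way along the stretch of the path in which the bonds change, the electronic energy at B3LYP-D3(BJ)/def2-SVP in the gas phase lies 13.1 kcal/mol above the complex of the two partners; C4-C8 measures 2.31 Å (bond order 0.34), N9-C2 measures 2.14 Å (0.35). In the calculation the climb to this saddle point comes out as a barrier of 13.1 kcal/mol above the complex of the two partners, in electronic energy at B3LYP-D3(BJ)/def2-SVP in the gas phase, beside a barrier of 15.0 kcal/mol above the complex of the two partners, in electronic energy at ωB97M-V/def2-TZVP//B3LYP-D3(BJ)/def2-SVP in the gas phase.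

How far have the two forming bonds come at that point, in terms of bond order? At the transition state the two forming bonds stand, on average, at 35% of their change in bond order; under 40% counts as early and over 60% as late, so it is early; the per cent of the stretch measures something else, the place on the way. Do C4-C8 and N9-C2 change in concert, or does one precede the other? Along the path N9-C2 and C4-C8 change together. Read bond by bond, C4-C8 is half changed at 57% of the stretch of the path in which the bonds change, and N9-C2 is half changed at 57% of that stretch. The path has a single stage.

Beyond the saddle point, the bonds to inspect remain C4-C8 and N9-C2. 99% of the way along the stretch of the path in which the bonds change, the electronic energy at B3LYP-D3(BJ)/def2-SVP in the gas phase lies 17.9 kcal/mol below the complex of the two partners; C4-C8 measures 1.68 Å (bond order 0.91), N9-C2 measures 1.58 Å (0.91). From the point at 99% of that stretch the energy has 8.8 kcal/mol yet to fall to the minimum at the product end of the path. The calculation gives a reaction energy of -26.7 kcal/mol between the minima at the two ends of the path, in electronic energy at B3LYP-D3(BJ)/def2-SVP in the gas phase. On the same geometries the more reliable ωB97M-V/def2-TZVP gives this step a reaction energy of -34.0 kcal/mol.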